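`C1CC1[C@@H:9]1[O:8][CH2:4]1`

A cyclopropyl group sits on C9 of an epoxide, next to O8 and the methylene carbon C4, in `C1CC1[C@@H:9]1[O:8][CH2:4]1>>C1CC1[C-:9]=[O+:8][CH3:4]`. By its class are meant the steps of two public data sets, computed anew, that share its pattern of bonds formed, broken and changed in order between the same elements.

The reactant is a cyclopropyl epoxide: two three-membered rings joined by one carbon-carbon bond. One ring is the cyclopropane, all carbon, and none of its atoms carries a label. The other ring is the epoxide, made up of C9, O8 and C4. C9 is the ring carbon that bears the cyclopropyl group, and it holds a single hydrogen, H9. C4 bears two hydrogens and no substituent. O8 is bonded to these two carbons and to nothing else. The reactant is drawn with no formal charges.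

Four bonds change in this step. C9-C4 breaks, and that opens the epoxide between its two carbons. C9-H9 breaks and C4-H9 forms: H9 passes from one epoxide carbon to the other. C9-O8 rises to a double bond. The bond between O8 and the methylene carbon stays in place throughout, and the cyclopropane ring takes no part in the change as drawn.

In the product, C4 is a methyl group on O8, and O8 carries a formal plus charge. C9 carries a formal minus charge, has no hydrogen left, and still bears the intact cyclopropyl group. The epoxide ring is gone.

Barriers from the minimum at the reactant end of the path, in electronic energy, in the gas phase, on geometries optimised at B3LYP-D3(BJ)/def2-SVP. -0.1 kcal/mol: by so much this step's barrier moves from B3LYP/def2-SVP, 74.7 kcal/mol, to B3LYP-D3(BJ)/def2-SVP, 74.6 kcal/mol. Eight of ten of the 223 steps of its class computed alike show a move between -0.6 kcal/mol and +0.2 kcal/mol, with a median of -0.3 kcal/mol: this step lies inside that span. A small median move, -0.3 kcal/mol: what counts on a next step of this class computed alike is the allowance, 0.5 kcal/mol around the barrier at B3LYP/def2-SVP with the median added: it held in eight of ten or more of these steps. On this step itself 74.7 kcal/mol with the median added gives 74.4 kcal/mol, 0.2 kcal/mol from the 74.6 kcal/mol at B3LYP-D3(BJ)/def2-SVP: within that allowance; without the median added the miss is 0.1 kcal/mol; this step is one of the 223 steps counted.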